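What can be read off `C=[C:8]([C:9](=O)O)[C:1](=O)[N:3](C)C` before any energy is asked for? C8 is the substituted carbon of a terminal alkene. It carries two carbonyl groups side by side: the carboxylic acid carbon C9 and the amide carbon C1, which holds the dimethylamino nitrogen N3. The products are `C[N:3](C)[C:9](=O)O` and `C=[C:8]=[C:1]=O`. To get there, the nitrogen has to change partners. N3-C9 forms, N3-C1 breaks and C9-C8 breaks, while C1-C8 rises to a double bond. At the saddle point the reacting atoms N3, C1, C8 and C9 form a ring of four atoms.

A sceptic wants the terms fixed before taking any number, and here the level is B3LYP-D3(BJ)/def2-SVP in the gas phase and the energies are given in electronic energy, unless something else is named; a barrier is counted from the minimum at the reactant end of the path. The saddle point and the minima on both sides were optimised there; every other level is a single point on those geometries. How high is the climb for this exchange at the geometry's own level? What do the other three levels make of the same saddle point? How far does each of them stand from the starting value, and in which direction?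

Now the barriers: on the geometries optimised at B3LYP-D3(BJ)/def2-SVP, the saddle point's and those of the minima on both sides, the barrier in electronic energy above the minimum at the reactant end of the path in the gas phase comes to 70.5 kcal/mol at B3LYP-D3(BJ)/def2-SVP, 72.0 kcal/mol at B3LYP/def2-SVP, 70.8 kcal/mol at M06-2X/def2-TZVP and 71.7 kcal/mol at ωB97M-V/def2-TZVP.

What about the two ends of the path? The optimisation level yields a reaction energy of 39.5 kcal/mol in electronic energy between the minima at the two ends of the path at B3LYP-D3(BJ)/def2-SVP in the gas phase. With the dispersion term left off, the result is a reaction energy of 38.9 kcal/mol in electronic energy between the minima at the two ends of the path at B3LYP/def2-SVP//B3LYP-D3(BJ)/def2-SVP in the gas phase. Next comes a reaction energy of 39.9 kcal/mol in electronic energy between the minima at the two ends of the path at M06-2X/def2-TZVP//B3LYP-D3(BJ)/def2-SVP in the gas phase. The fourth level returns a reaction energy of 42.1 kcal/mol in electronic energy between the minima at the two ends of the path at ωB97M-V/def2-TZVP//B3LYP-D3(BJ)/def2-SVP in the gas phase.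

That leaves the shifts of the barrier against the geometry's own level, taken in the same order. Going from B3LYP-D3(BJ)/def2-SVP to B3LYP/def2-SVP//B3LYP-D3(BJ)/def2-SVP, in electronic energy in the gas phase, raises the barrier, counted from the minimum at the reactant end of the path, by 1.5 kcal/mol. Going from B3LYP-D3(BJ)/def2-SVP to M06-2X/def2-TZVP//B3LYP-D3(BJ)/def2-SVP, in electronic energy in the gas phase, moves the barrier, counted from the minimum at the reactant end of the path, by 0.3 kcal/mol, which counts as about the same. Going from B3LYP-D3(BJ)/def2-SVP to ωB97M-V/def2-TZVP//B3LYP-D3(BJ)/def2-SVP, in electronic energy in the gas phase, raises the barrier, counted from the minimum at the reactant end of the path, by 1.2 kcal/mol.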